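`COC(=O)[C:2](/[CH:4]=[N:8]/c1cccnc1)=[N+:9]=[N-:7]`

C2 carries the ester group and the diazo unit, with N9 bonded to C2 and N7 at the end of that unit. C4 holds one hydrogen and links C2 to the imine nitrogen N8, and N8 bears the pyridyl ring. The reaction as drawn is `COC(=O)[C:2](/[CH:4]=[N:8]/c1cccnc1)=[N+:9]=[N-:7]>>COC(=O)[c:2]1[cH:4][n:8](-c2cccnc2)[n:7][n:9]1`.

As drawn, from left to right, this step is a ring closure of an alpha-diazoimine to a 1,2,3-triazole.

Which bond is new? N8-N7 forms. The drawn product is a triazole with the ester group on C2 and the pyridyl ring on N8. Its ring has five atoms.

What should the closure cost? The forecaster reasoned that the closure was allowed and that the imine was already in place. It reasoned that the barrier would be the cost of the bond-forming motion plus a penalty for bending the diazo unit. The forecaster expected the ester group to add to the barrier, since conjugation at C2 would be partly lost. It reasoned that a rotamer with the imine nitrogen turned away might add a conformational cost. The forecaster judged that the new nitrogen-nitrogen bond and the aromatic triazole would make the step exothermic.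

How high is the climb in the calculation? Barriers are counted from the reactant at its lowest located minimum; unless something else is named they are given in electronic energy, in the gas phase, at ωB97M-V/def2-TZVP//B3LYP-D3(BJ)/def2-SVP. The calculation arrives at a barrier in electronic energy above the reactant at its lowest located minimum at ωB97M-V/def2-TZVP//B3LYP-D3(BJ)/def2-SVP in the gas phase that comes to 10.1 kcal/mol. The blind forecast of 14.0 kcal/mol for the barrier in electronic energy above the reactant at its lowest located minimum at ωB97M-V/def2-TZVP//B3LYP-D3(BJ)/def2-SVP in the gas phase lies 3.9 kcal/mol over the calculated value.

Does a second starting point exist? The path also has a barrier in electronic energy above the minimum at the reactant end of the path at ωB97M-V/def2-TZVP//B3LYP-D3(BJ)/def2-SVP in the gas phase that comes to 10.1 kcal/mol.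

What do other levels make of the same structures? Keeping the structures of the saddle point and of the minima on both sides as B3LYP-D3(BJ)/def2-SVP gave them, the barrier in electronic energy above the reactant at its lowest located minimum in the gas phase is 7.4 kcal/mol at B3LYP-D3(BJ)/def2-SVP, 10.8 kcal/mol at M06-2X/6-31G(d), 10.0 kcal/mol at ωB97X-D/6-311+G(d,p), 9.3 kcal/mol at ωB97X-D/def2-SVP and 10.1 kcal/mol at ωB97M-V/def2-TZVP. Three shifts are counted against the level of the geometries. For the first of them, going from B3LYP-D3(BJ)/def2-SVP to M06-2X/6-31G(d)//B3LYP-D3(BJ)/def2-SVP, in electronic energy in the gas phase, raises the barrier, counted from the reactant at its lowest located minimum, by 3.4 kcal/mol. For the second, going from B3LYP-D3(BJ)/def2-SVP to ωB97X-D/6-311+G(d,p)//B3LYP-D3(BJ)/def2-SVP, in electronic energy in the gas phase, raises the barrier, counted from the reactant at its lowest located minimum, by 2.6 kcal/mol. For the third, going from B3LYP-D3(BJ)/def2-SVP to ωB97X-D/def2-SVP//B3LYP-D3(BJ)/def2-SVP, in electronic energy in the gas phase, raises the barrier, counted from the reactant at its lowest located minimum, by 1.9 kcal/mol.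

Does a surrounding medium change the height? Going from the gas phase to a conductor-like polarizable continuum model of acetonitrile at B3LYP-D3(BJ)/def2-SVP, in electronic energy, moves the barrier, counted from the reactant at its lowest located minimum, by 0.4 kcal/mol, which counts as about the same, and going from the gas phase to the SMD (solvation model based on density) continuum model of acetonitrile at B3LYP-D3(BJ)/def2-SVP, in electronic energy, moves the barrier, counted from the reactant at its lowest located minimum, by 0.3 kcal/mol, which counts as about the same. In turn, going from the gas phase to a conductor-like polarizable continuum model of toluene at B3LYP-D3(BJ)/def2-SVP, in electronic energy, moves the barrier, counted from the reactant at its lowest located minimum, by 0.2 kcal/mol, which counts as about the same, and going from the gas phase to the SMD (solvation model based on density) continuum model of toluene at B3LYP-D3(BJ)/def2-SVP, in electronic energy, moves the barrier, counted from the reactant at its lowest located minimum, by 0.5 kcal/mol, which counts as about the same.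

Where does the step lead? The closure shows a reaction energy of -12.7 kcal/mol in electronic energy between the minima at the two ends of the path at B3LYP-D3(BJ)/def2-SVP in the gas phase. It also has a reaction energy of -17.4 kcal/mol in electronic energy between the minima at the two ends of the path at ωB97M-V/def2-TZVP//B3LYP-D3(BJ)/def2-SVP in the gas phase. The step further has a reaction energy of -17.4 kcal/mol in electronic energy between the separate, relaxed molecules of the two sides at ωB97M-V/def2-TZVP//B3LYP-D3(BJ)/def2-SVP in the gas phase. The blind forecast of -36.0 kcal/mol for the reaction energy in electronic energy between the separate, relaxed molecules of the two sides at ωB97M-V/def2-TZVP//B3LYP-D3(BJ)/def2-SVP in the gas phase lies 18.6 kcal/mol under the calculated value.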